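`Clc1cccc([C:4]#[N+:1][O-:8])c1.CO[C:3]#[CH:6]`

Notes for later. Two bonds have to be made in this step, C4-C3 and O8-C6, and the drawing shows none broken outright: `Clc1cccc([C:4]#[N+:1][O-:8])c1.CO[C:3]#[CH:6]>>CO[c:3]1[c:4](-c2cccc(Cl)c2)[n:1][o:8][cH:6]1`.

Reading the left side: C4 carries a phenyl ring with chlorine meta to it and is drawn triple to N1. N1 bears a formal plus, and O8, bonded to N1, bears a formal minus. In the other molecule C3 carries the methoxy group and is drawn triple to C6, which carries the hydrogen. So the carbon with the aryl ring joins the carbon with the methoxy group, and the oxygen end joins the hydrogen-bearing carbon. On the right side C3, C4, N1, O8 and C6 make one ring of five atoms, with the methoxy group on C3, the aryl ring on C4 and the hydrogen on C6. C4-N1 and C3-C6 are both drawn triple on the left and stand in that ring on the right, N1-O8 stands in it as well, and the formal charges on N1 and O8 are gone.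

The step drawn here, read from left to right, is a 1,3-dipolar cycloaddition of a nitrile oxide to an alkyne.

The geometry work was done once, at B3LYP-D3(BJ)/def2-SVP, in the gas phase: the saddle point and the minima on both sides come from there, and every other level here is a single point on those structures. At the saddle point the reacting atoms form a ring of five atoms. Open questions for me: how high is the barrier at the geometry's own level? How far from it do the other levels stand, and in which direction? For these notes, the setting, unless another is named: electronic energy, B3LYP-D3(BJ)/def2-SVP, the gas phase, with a barrier measured from the separated molecules.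

Shifts come before barriers. Take the first of the two other levels: with B3LYP-D3(BJ)/def2-SVP as the reference, ωB97M-V/def2-TZVP//B3LYP-D3(BJ)/def2-SVP gives a barrier, counted from the separated molecules, that is 4.7 kcal/mol higher, in electronic energy in the gas phase. Now the second: with B3LYP-D3(BJ)/def2-SVP as the reference, ωB97X-D/6-311+G(d,p)//B3LYP-D3(BJ)/def2-SVP gives a barrier, counted from the separated molecules, that is 5.8 kcal/mol higher, in electronic energy in the gas phase.

Now the barriers themselves, in the same order, with the geometry's own level at the head of the list. One set of structures, the saddle point and the minima on both sides as optimised at B3LYP-D3(BJ)/def2-SVP, gives a barrier in electronic energy above the separated molecules in the gas phase of 11.0 kcal/mol at B3LYP-D3(BJ)/def2-SVP, 15.7 kcal/mol at ωB97M-V/def2-TZVP and 16.8 kcal/mol at ωB97X-D/6-311+G(d,p).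

Then the other end of the path, product against reactants. What does the reaction energy come to at each level? The calculation gives a reaction energy that comes to -85.3 kcal/mol in electronic energy between the separate, relaxed molecules of the two sides at B3LYP-D3(BJ)/def2-SVP in the gas phase. Next comes a reaction energy that comes to -88.0 kcal/mol in electronic energy between the separate, relaxed molecules of the two sides at ωB97M-V/def2-TZVP//B3LYP-D3(BJ)/def2-SVP in the gas phase. The remaining level gives a reaction energy that comes to -85.1 kcal/mol in electronic energy between the separate, relaxed molecules of the two sides at ωB97X-D/6-311+G(d,p)//B3LYP-D3(BJ)/def2-SVP in the gas phase.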